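Take the step as drawn: `N#CC[C:6](CC#N)=[O+:8][O-:7]>>N#CC[C:6]1(CC#N)[O:8][O:7]1`. As drawn, from left to right, this step is a closure of a carbonyl oxide to a dioxirane. What sits at the reacting atoms? C6 carries two methylene groups, and each of them ends in a cyano group, so the two arms on C6 are identical. C6 has a double bond to O8, O8 bears the formal positive charge, and O7, bonded to O8 alone, bears the formal negative charge. Which bonds change, then? You can see that C6-O7 forms and C6-O8 drops to a single bond. And what is new in the product? A three-membered ring of C6, O8 and O7, in which neither oxygen carries a formal charge and C6 bears four single bonds. Both barriers are electronic energies in the gas phase, counted from the reactant at its lowest located minimum, on geometries from B3LYP-D3(BJ)/def2-SVP. From M06-2X/def2-TZVP to ωB97M-V/def2-TZVP this step's barrier goes from 24.4 kcal/mol to 21.9 kcal/mol: by -2.5 kcal/mol. Computed alike, 32 steps of its class show a median move of -2.5 kcal/mol; the middle eight tenths reach from -2.8 kcal/mol to -2.3 kcal/mol: this step lies inside that span. On a next step computed alike the M06-2X/def2-TZVP barrier and the class's median together estimate the barrier that ωB97M-V/def2-TZVP would give, allowance 0.3 kcal/mol: for eight of ten or more of the counted steps the allowance was enough. The bare distance between this step's two barriers is 2.5 kcal/mol; the sum with the median is 21.9 kcal/mol, 0.0 kcal/mol the distance left: within the allowance. This step is one of the 32 steps counted.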